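In `F[C:10]1=[CH:7]CCC1.C1CC1[C:2](=[O:5])[O:6][OH:3]>>F[C@:10]12CCC[C@H:7]1[O:3]2.C1CC1[C:2]([OH:5])=[O:6]` the bonds to make are C10-O3, C7-O3 and H3-O5, and the bonds to break are O3-H3 and O3-O6. The step drawn here, read from left to right, is an epoxidation of an alkene by a peracid (the Prilezhaev reaction). Look at the ring partner: C10 carries the fluorine, C10 and C7 share the double bond, and both carbons end up bonded to O3. C10-C7 drops to a single bond. The product is a five-membered carbon ring fused to a three-membered ring holding one oxygen. On the acid side, H3 passes from O3 to O5, C2-O5 drops to a single bond and O6-C2 rises to a double bond, which leaves the carboxylic acid with its cyclopropyl group untouched.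

Anyone planning this oxidation has three plain questions. How high is the barrier between these two sides? How much energy comes out? And how much does each number differ from one level to another?

The saddle point and the minima on both sides were optimised at B3LYP-D3(BJ)/def2-SVP, and each further level below is a single-point energy on those same geometries. Here the level is B3LYP-D3(BJ)/def2-SVP in the gas phase, energies are told in electronic energy and a barrier is measured from the separated molecules, save where something else is named. The calculation starts us off with a barrier that comes to 9.2 kcal/mol in electronic energy above the separated molecules at B3LYP-D3(BJ)/def2-SVP in the gas phase. Across the whole step it has a reaction energy of -54.7 kcal/mol in electronic energy between the separate, relaxed molecules of the two sides at B3LYP-D3(BJ)/def2-SVP in the gas phase.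

The first change touches the basis set alone. The computed step now shows a barrier that comes to 11.5 kcal/mol in electronic energy above the separated molecules at B3LYP-D3(BJ)/def2-TZVP//B3LYP-D3(BJ)/def2-SVP in the gas phase. Its two sides stand apart by a reaction energy of -51.5 kcal/mol in electronic energy between the separate, relaxed molecules of the two sides at B3LYP-D3(BJ)/def2-TZVP//B3LYP-D3(BJ)/def2-SVP in the gas phase. Going from B3LYP-D3(BJ)/def2-SVP to B3LYP-D3(BJ)/def2-TZVP//B3LYP-D3(BJ)/def2-SVP, in electronic energy in the gas phase, raises the barrier, counted from the separated molecules, by 2.3 kcal/mol.

Now return to the starting basis set and change the functional. This calculation has a barrier that comes to 12.8 kcal/mol in electronic energy above the separated molecules at PBE0-D3(BJ)/def2-SVP//B3LYP-D3(BJ)/def2-SVP in the gas phase. For the two sides it gives a reaction energy of -60.0 kcal/mol in electronic energy between the separate, relaxed molecules of the two sides at PBE0-D3(BJ)/def2-SVP//B3LYP-D3(BJ)/def2-SVP in the gas phase. Going from B3LYP-D3(BJ)/def2-SVP to PBE0-D3(BJ)/def2-SVP//B3LYP-D3(BJ)/def2-SVP, in electronic energy in the gas phase, raises the barrier, counted from the separated molecules, by 3.6 kcal/mol.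

The next pair of levels shares one functional and differs in basis set. The first of the pair puts the saddle point at a barrier that comes to 22.6 kcal/mol in electronic energy above the separated molecules at M06-2X/6-31G(d)//B3LYP-D3(BJ)/def2-SVP in the gas phase. Between the two sides stands a reaction energy of -60.5 kcal/mol in electronic energy between the separate, relaxed molecules of the two sides at M06-2X/6-31G(d)//B3LYP-D3(BJ)/def2-SVP in the gas phase. Going from B3LYP-D3(BJ)/def2-SVP to M06-2X/6-31G(d)//B3LYP-D3(BJ)/def2-SVP, in electronic energy in the gas phase, raises the barrier, counted from the separated molecules, by 13.4 kcal/mol. Its partner level has a barrier that comes to 25.2 kcal/mol in electronic energy above the separated molecules at M06-2X/def2-TZVP//B3LYP-D3(BJ)/def2-SVP in the gas phase. The two sides there show a reaction energy of -59.4 kcal/mol in electronic energy between the separate, relaxed molecules of the two sides at M06-2X/def2-TZVP//B3LYP-D3(BJ)/def2-SVP in the gas phase. Going from B3LYP-D3(BJ)/def2-SVP to M06-2X/def2-TZVP//B3LYP-D3(BJ)/def2-SVP, in electronic energy in the gas phase, raises the barrier, counted from the separated molecules, by 16.0 kcal/mol.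

One level remains. Its computed saddle point stands at a barrier that comes to 21.0 kcal/mol in electronic energy above the separated molecules at ωB97M-V/def2-TZVP//B3LYP-D3(BJ)/def2-SVP in the gas phase. For the step as a whole it gives a reaction energy of -56.8 kcal/mol in electronic energy between the separate, relaxed molecules of the two sides at ωB97M-V/def2-TZVP//B3LYP-D3(BJ)/def2-SVP in the gas phase. Going from B3LYP-D3(BJ)/def2-SVP to ωB97M-V/def2-TZVP//B3LYP-D3(BJ)/def2-SVP, in electronic energy in the gas phase, raises the barrier, counted from the separated molecules, by 11.8 kcal/mol.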